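In `Clc1cccc(-[n:1]2[n:5][n:2][c:6](-c3ccccc3)[n:8]2)c1>>Clc1cccc([N-:1][N+:8]#[C:6]c2ccccc2)c1.[N:5]#[N:2]`, two bonds have to break, C6-N2 and N1-N5, and no new link is made between atoms that were apart. The step drawn here, read from left to right, is a loss of dinitrogen from a 2-substituted tetrazole to a nitrile imine. The reactant is built on a five-membered ring of four nitrogens and one carbon. Going round it, N1 is bonded to N5, N5 to N2, N2 to C6, C6 to N8, and N8 back to N1. N1 carries a phenyl ring with a chlorine meta to N1, and C6 carries a plain phenyl ring. Nothing is attached to N5, N2 or N8 beyond their ring neighbours. With C6-N2 and N1-N5 broken, N5 and N2 are bonded only to each other, and they are the dinitrogen on the right of the arrow, with N5-N2 drawn as a triple bond. The other product is an open chain: the chlorophenyl ring, N1, N8, C6 and the phenyl ring, in that order. N1 now has two neighbours, the chlorophenyl ring and N8, and is drawn with a formal negative charge. N8 is drawn with a formal positive charge. C6-N8 is drawn as a triple bond in this chain, and C6 has two neighbours, N8 and the phenyl ring. Nothing was optimised in a solvent model: the gas-phase geometries are kept, and the energy in such a model is computed on them as they are; the barriers told here are electronic energies, all at B3LYP-D3(BJ)/def2-SVP; as its zero a barrier has the reactant at its lowest located minimum. In the gas phase this step's barrier is 37.7 kcal/mol; in a conductor-like polarizable continuum model of acetonitrile it is 39.0 kcal/mol, a shift of +1.3 kcal/mol with the change of medium. Taking the 274 counted steps of the class together, the barrier shifts by a median of +3.0 kcal/mol, in eight of ten steps by +1.0 kcal/mol to +3.6 kcal/mol; this step, itself counted, lies within that span. As for a further step of this class, the estimate of the barrier in the conductor-like model of acetonitrile is the value in the gas phase plus 3.0 kcal/mol, the margin being 2.0 kcal/mol (so far does the span reach from its median); no error of a continuum model is in that margin, only the spread of the shift; more than half of the median shift is margin here (2.0 kcal/mol of 3.0 kcal/mol): the direction carries to a further step, the size much less so. This step's barrier by the rule is 37.7 kcal/mol plus 3.0 kcal/mol, which is 40.7 kcal/mol; the calculation in the conductor-like model of acetonitrile gives 39.0 kcal/mol; the gap, 1.7 kcal/mol, lies inside the margin; had nothing been added, only 1.3 kcal/mol would lie between the two: this step is served better without the rule.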